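On the board we have `CCC(=O)[CH2:4][C@@H:8](CC)[O:3][C:5](SC)=[S:7]>>CCC(=O)/[CH:4]=[CH:8]/CC.CS[C:5](=[O:3])[SH:7]`. C4 carries H4 and sits next to a ketone carbonyl, and its neighbour C8 carries an ethyl group and the oxygen O3. That oxygen is joined to C5, and C5 bears the thione sulfur S7 and a methylthio group. As drawn, from left to right, this step is a Chugaev elimination. Reading the two sides against each other, we see that H4-S7 forms, and that H4-C4 and C8-O3 break. C4-C8 rises to a double bond, O3-C5 rises to a double bond, and C5-S7 drops to a single bond. The six atoms C4, C8, O3, C5, S7 and H4 make up the ring of the transition state.

What would one expect from these structures alone? The forecaster reasoned that H4 should be unusually acidic for a hydrogen on carbon. It argued that negative character on C4 would spread into the ketone carbonyl. The forecaster reasoned that this should lower the barrier appreciably. It expected the transfer of H4 to S7 to run ahead of the loss of C8-O3. A single saddle with no intermediate should join the two sides, with both events in one stage. The transition state should be central.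

Now we walk the path from the reactant end. Unless something else is named, an energy here is an electronic energy at B3LYP-D3(BJ)/def2-SVP in the gas phase and a barrier is counted from the minimum at the reactant end of the path. The bond orders are of Wiberg's kind, in the IAO basis and the charges are IAO charges. Let us watch H4 between C4 and S7, and O3 on C8: at 23% of the stretch of the path in which the bonds change, the electronic energy at B3LYP-D3(BJ)/def2-SVP in the gas phase is 20.6 kcal/mol above the minimum at the reactant end of the path, with H4-S7 at 2.05 Å (bond order 0.11), H4-C4 at 1.12 Å (0.79), C8-O3 at 1.71 Å (0.70).

Where does the transition state lie? 55% of the stretch of the path in which the bonds change lies before the transition state. What do H4-S7, H4-C4 and C8-O3 look like at that spot? At 55% of the stretch of the path in which the bonds change, the electronic energy at B3LYP-D3(BJ)/def2-SVP in the gas phase is 29.6 kcal/mol above the minimum at the reactant end of the path, with H4-S7 at 1.73 Å (bond order 0.39), H4-C4 at 1.29 Å (0.51), C8-O3 at 2.04 Å (0.32). And how far have the bonds come there? The blind forecast that the transition state would be central holds: judged by how far the bond changes have come at the transition state, 49% on average (under 40% early, over 60% late), the transition state is central; the per cent of the stretch says where it lies on the way, which is another measure.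

Do the bonds change together or one after the other? C8-O3 is half changed at 47% of the stretch of the path in which the bonds change, H4-C4 is half changed at 56% of that stretch, and H4-S7 is half changed at 58% of that stretch. How do C8-O3 and H4-C4 stand at the transition state? C8-O3 is further along than H4-C4 at the transition state. On H4-S7 and C8-O3, the blind forecast that H4-S7 would change before C8-O3 along the path has the numbers leaning against it: they put C8-O3 ahead, though not by enough on every measure for a firm call. How does the path run as a whole? The forecast that the path would run in one stage holds: the path runs in one stage.

How high is the saddle? The calculation finds a 34.2 kcal/mol barrier at ωB97M-V/def2-TZVP//B3LYP-D3(BJ)/def2-SVP in the gas phase, in electronic energy, above the minimum at the reactant end of the path. The path's own profile has a 29.6 kcal/mol barrier at B3LYP-D3(BJ)/def2-SVP in the gas phase, in electronic energy, above the minimum at the reactant end of the path. The blind forecast of 32.0 kcal/mol for the barrier in electronic energy above the minimum at the reactant end of the path at B3LYP-D3(BJ)/def2-SVP in the gas phase came out 2.4 kcal/mol too high.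

We return to H4-S7, H4-C4 and C8-O3: at 97% of the stretch of the path in which the bonds change, the electronic energy at B3LYP-D3(BJ)/def2-SVP in the gas phase is 14.3 kcal/mol above the minimum at the reactant end of the path, with H4-S7 at 1.36 Å (bond order 0.92), H4-C4 at 2.03 Å (0.04), C8-O3 at 2.34 Å (0.05). The path goes on beyond the point at 97% of that stretch: the energy there is still 13.1 kcal/mol above the minimum at the product end of the path. The calculation gives a reaction energy of 1.2 kcal/mol at B3LYP-D3(BJ)/def2-SVP in the gas phase, in electronic energy, between the minima at the two ends of the path.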